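`[H]/N=C\[C:8](=[CH:4]\N)[CH3:5].O[CH:1]=[CH2:2]`

An amino group sits on C4 and a hydroxyl group on C1, and C8, next to C4, carries a methyl group and the carbon of an imine group. The reaction as drawn is `[H]/N=C\[C:8](=[CH:4]\N)[CH3:5].O[CH:1]=[CH2:2]>>[H]/N=C\[C:8]([CH:4](N)[CH:1](O)[CH3:2])=[CH2:5]`. The class of this step gathers steps that start from two molecules, drawn from a public data set and recomputed alike, in each of which, as here, a carbon-carbon bond forms, a carbon-hydrogen bond forms, a carbon-hydrogen bond breaks, a carbon-carbon single bond becomes a double bond and two carbon-carbon double bonds become single bonds. The class takes in which changing bonds share an atom and leaves out all else in a structure; in size the members go up to 10 non-hydrogen atoms. One molecule, `[H]/N=C\[C:8]([CH3:5])=[CH:4]\N`, is an imine whose carbon is bonded to C8, and C8 is doubly bonded to C4, which also holds one hydrogen. The methyl carbon is C5, and H5 is one of its three hydrogens. The other molecule, `[CH2:2]=[CH:1]O`, is vinyl alcohol: C1 holds the hydroxyl group and one hydrogen, and C2 is a methylene end, doubly bonded to C1. C4-C1 forms and joins the two molecules. H5 passes from C5 to C2: C5-H5 breaks and C2-H5 forms. C8-C5 rises to a double bond, C4-C8 drops to a single bond, and C1-C2 drops to a single bond. At the saddle point the reacting atoms C4, C1, C2, H5, C5 and C8 form a ring of six atoms. In the product, `[H]/N=C\[C:8](=[CH2:5])[CH:4](N)[CH:1]([CH3:2])O`, C4 and C1 are neighbouring carbons bearing the amino and the hydroxyl group, C2 is a methyl group, and C5 is a methylene end on C8. Geometries from B3LYP-D3(BJ)/def2-SVP; on them electronic energies in the gas phase, barriers from the separated molecules. This step's barrier reads 43.8 kcal/mol at B3LYP/def2-SVP and 36.0 kcal/mol at B3LYP-D3(BJ)/def2-SVP, a move by -7.8 kcal/mol. That move has a median of -7.9 kcal/mol in its class (41 steps computed alike) and runs from -9.9 kcal/mol to -6.2 kcal/mol in eight of ten: this step lies inside that span. For a next step computed alike expect the barrier at B3LYP-D3(BJ)/def2-SVP within 2.0 kcal/mol of its barrier at B3LYP/def2-SVP plus the class's median: the sum lay that near in eight of ten or more of the steps counted. With nothing added this step's barriers at B3LYP/def2-SVP and at B3LYP-D3(BJ)/def2-SVP lie 7.8 kcal/mol apart; the class's median added gives a sum of 35.9 kcal/mol, 0.1 kcal/mol away: within the allowance. This step is one of the 41 steps counted.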